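At the reactant end of the path, before any bond has started to change, the atoms stand as on the left of `C[SiH2:8][O:9]/[CH:3]=[CH:2]\[C:4](C)=[O:5]>>C[SiH2:8][O:5]/[C:4](C)=[CH:2]\[CH:3]=[O:9]`.

As drawn, from left to right, this step is a 1,5-shift of a silyl group between the two oxygens of a silyl enol ether of a 1,3-dicarbonyl compound.

What is the molecule at this end? Its backbone is a chain that runs from O9 through C3, C2 and C4 to O5. O9 is bonded to silicon and to C3. C3 and C2 share a carbon-carbon double bond, and each of the two carries one hydrogen. C4 is a ketone carbon: it bears a methyl group, is joined to C2 by a single bond and holds O5 by a double bond. As drawn, O9 and C4 stand cis across the double bond between C3 and C2.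

What does the silicon carry? Si8 bears a methyl group and two hydrogens, and its fourth bond goes to O9. These three substituents stay on Si8 from one end of the path to the other, and the methyl group on C4 stays on C4.

Which bonds to silicon change? One bond forms and one breaks, and both end at Si8. O5-Si8 forms, joining the silicon to the ketone oxygen. O9-Si8 breaks, freeing the oxygen on C3 from the silicon.

What happens along the chain between the two oxygens? The four bonds of the chain all change in the same step. C4-C2 rises to a double bond. C3-O9 rises to a double bond. O5-C4 drops to a single bond. C2-C3 drops to a single bond.

What stands at the product end? The molecule there is `C[SiH2:8][O:5]/[C:4](C)=[CH:2]\[CH:3]=[O:9]`. C3 keeps its one hydrogen and is now an aldehyde carbon, with O9 as its carbonyl oxygen. C4 keeps its methyl group and now carries the silyl-bearing O5, with a double bond to C2, which keeps its hydrogen. As drawn, O5 and C3 stand cis across that double bond. The two ends of the path thus differ in what sits next to the silylated oxygen: a hydrogen on C3 at the reactant end, a methyl group on C4 at the product end.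

Counted from the minimum at the reactant end of the path, the energies are electronic, at B3LYP-D3(BJ)/def2-SVP in the gas phase; how far a bond has come is measured by the share made of its change in Wiberg bond order from end to end of the path. This step's barrier is 6.0 kcal/mol and its reaction energy +0.4 kcal/mol. The saddle point in numbers: O5-Si8 1.92 Å (bond order 0.46) and O9-Si8 1.92 Å (bond order 0.46).

There the two forming and breaking bonds have come 50% of their way on the mean; in its class, 31 steps computed alike, the median is 50% and eight of ten lie between 49% and 50%: this step lies at the upper edge of that span, within a point of its end. Cut in two at their median reaction energy, +0.7 kcal/mol, these steps stand so: the less uphill half has its saddle points at a median of 49%, the other half at 50%: within a point of each other: in this class the two halves do not part; this step is of the less uphill half. Taken class by class, 159 classes computed alike: the classes' saddle points lie at a median of 26% in the third with the most downhill median reaction energies (-108.0 kcal/mol to -34.6 kcal/mol), 39% in the middle third, 51% in the third at the uphill end (-9.5 kcal/mol to +38.3 kcal/mol); this step's class, at +0.7 kcal/mol, belongs to the last third; for related steps textbooks know this direction, the more downhill the earlier the saddle point, as the Hammond postulate. In this step's class the bonds have come within one point of the class's median in eight of ten or more of the steps: so much to allow for on a next step of the class.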